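Which bonds are new and which are gone across the step `C[C:3](C)([CH3:2])[N+:7](C)(C)[O-:4]>>C[C:3](C)=[CH2:2].C[N:7](C)[OH:4]`?

In the reactant `C[C:3](C)([CH3:2])[N+:7](C)(C)[O-:4]`, an amine oxide, C3 is a quaternary carbon bonded to N7, and it bears two methyl groups beside the methyl carbon C2. N7 bears a formal positive charge and two methyl groups, and O4 on N7 bears a formal negative charge. H2 is one of the hydrogens on C2.

The step drawn here, read from left to right, is a Cope elimination.

The right side has two neutral molecules. The alkene `C[C:3](C)=[CH2:2]` has C2 as its methylene end, and C3 bears the two methyl groups. The hydroxylamine `C[N:7](C)[OH:4]` has the former H2 on O4. One bond is new on the product side: H2-O4. Two bonds are gone: H2-C2 and C3-N7. C2-C3 rises to a double bond. The link between the carbon skeleton and N7 is lost, and the two formal charges of the reactant are absent from both products.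

The two reaction energies told here are taken between the separate, relaxed molecules of the two sides, as the product side's energy less the reactant side's; geometries, harmonic frequencies and energies are all computed at B3LYP-D3(BJ)/def2-SVP in the gas phase; in this class one molecule becomes two.

The correction of this step is -3.6 kcal/mol: its reaction energy is 4.1 kcal/mol in electronic energy and 0.5 kcal/mol with zero-point energy.

Zero-point energy is what vibrations hold even at absolute zero; one molecule ends as two, so some vibrations have turned into free motion, and the product side holds less zero-point energy.

Across all classes, over 8,144 computed steps in which one molecule becomes two (none larger than 24 non-hydrogen atoms), the correction has a median of -3.8 kcal/mol, and four in five lie between -5.0 kcal/mol and -2.4 kcal/mol; without a class to go by, the estimate is the electronic reaction energy less 3.8 kcal/mol, give or take 1.4 kcal/mol.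

-4.0 kcal/mol is the median correction of 66 counted steps of this one class; four in five of them lie from -4.3 kcal/mol to -3.6 kcal/mol; this step's own correction lies at the upper end of that range.

The finer rule puts the reaction energy with zero-point energy of a further step of the class at its electronic reaction energy less 4.0 kcal/mol, margin 0.4 kcal/mol, as far as that range reaches from the median; such a margin covers the correction alone and says nothing of how accurate either reaction energy is.

On this step, by the count of molecules alone, 4.1 kcal/mol less 3.8 kcal/mol gives 0.3 kcal/mol, 0.2 kcal/mol from the computed 0.5 kcal/mol: inside the count's margin of 1.4 kcal/mol.

Worked with the class's median, 4.1 kcal/mol less 4.0 kcal/mol comes to 0.1 kcal/mol, 0.4 kcal/mol from the computed 0.5 kcal/mol, inside the class's margin of 0.4 kcal/mol; on this step the rule by the count of molecules is the closer of the two.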